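Notes for later, reading straight off the drawing: `C[C@:1]1(C2CCC2)[CH2:8][C:2](=O)[O:9]1>>C[C:1](C1CCC1)=[CH2:8].O=[C:2]=[O:9]`. As drawn, from left to right, this step is a loss of carbon dioxide from a beta-lactone ([2+2] cycloreversion to an alkene).

Groups first. C1 is a quaternary ring carbon: it carries a methyl group and a cyclobutyl group, and its two ring bonds run to C8 and O9. With those four different neighbours, C1 is a stereocentre, drawn with a defined configuration. Next door, C8 is a plain methylene, with two hydrogens and its ring neighbours C1 and C2. C2 is the carbonyl carbon of the lactone: it bears the exocyclic oxygen, which has no label, and its ring neighbours are C8 and O9. O9 is the ring oxygen, bridging C2 and C1. Walking round from C1 through C8, C2 and O9 and back to C1 gives a four-membered ring. The cyclobutyl group is a second four-membered ring, attached to C1 by a single bond.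

Now the bonds that change. Two bonds break: C8-C2 and C1-O9. These two share no atom, so the lactone ring comes apart into two pairs of ring atoms, C1 with C8 and C2 with O9. No hydrogen changes its carbon, the methyl and cyclobutyl groups stay on C1, and the exocyclic oxygen stays on C2.

What is new in the products: C8-C1 rises to a double bond, and O9-C2 rises to a double bond. C1 now bears the methyl group, the cyclobutyl group and a double bond to a terminal methylene, and it is no longer a stereocentre. C2 is the carbon of carbon dioxide, with double bonds to O9 and to the other oxygen.

B3LYP-D3(BJ)/def2-SVP for energies, geometries and harmonic frequencies alike, an ideal gas at 298.15 K and 1 atm; in this class one molecule passes through the saddle point, and barriers count from the reactant at its lowest located minimum. From electronic to Gibbs free energy a barrier adds three changes: zero-point energy, thermal enthalpy, and entropy times minus the temperature. The barrier goes from 31.7 kcal/mol in electronic energy to 28.4 kcal/mol in free energy: by -3.3 kcal/mol. By itself the entropy term is -1.1 kcal/mol: on one molecule's way to the saddle point, translation and nearly all rotation stay as they were. 170 reactions counted for the class: a median correction of -2.9 kcal/mol, four in five between -3.4 kcal/mol and -2.3 kcal/mol; here it lies inside that range. Taking 2.9 kcal/mol off the electronic barrier of each of these reactions gave the one in free energy to within 0.6 kcal/mol in at least four cases in five: the margin to keep. Here: 28.8 kcal/mol with the median correction, 28.4 kcal/mol by the calculation: 0.4 kcal/mol apart, inside the margin.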